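In the reaction `O=[C:4]=[C:1](F)F.CC(C)[C:9]#[C:2]C>>CC(C)[C:9]1=[C:2](C)[C:4](=O)[C:1]1(F)F`, two fluorine atoms sit on C1, C4 carries the oxygen through a double bond, and the triple bond C2-C9 bears a methyl group on C2 and an isopropyl group on C9. Partner A is `O=[C:4]=[C:1](F)F`, which bears C1 and C4, and partner B is `C[C:2]#[C:9]C(C)C`, which bears C2 and C9. The step drawn here, read from left to right, is a [2+2] cycloaddition of a ketene with an alkyne to a cyclobutenone. Two bonds form, C1-C9 and C4-C2. C1-C4 drops to a single bond, and C2-C9 is a double bond in the product. The product holds a four-membered ring. C1 bonds to C9 and C4 to C2, so the carbon with the two fluorine atoms ends up beside the carbon with the isopropyl group, and the carbonyl carbon beside the carbon with the methyl group. By bond order is meant the Wiberg bond order in the IAO basis, by charge the IAO charge, at B3LYP-D3(BJ)/def2-SVP. Do the two new bonds advance at one pace, or does one come ahead of the other? At the saddle point the optimised structure has lengths of 2.75 Å for C1-C9 and 1.93 Å for C4-C2 at the transition state. The same structure shows a bond order of 0.35 for C4-C2 and a bond order of 0.07 for C1-C9. As for the sequence, along the path C4-C2 changes before C1-C9. Where between the two ends of the path does this structure stand? On average the two forming bonds stand at 20% of their change in bond order at the transition state, and this is an early transition state. Which partner supplies electrons to the other? Partner B has given up 0.29 e of charge at the transition state, and partner A has taken up 0.29 e of charge at the transition state. The remaining questions concern energy: what does it cost to bend each partner into shape, how high is the barrier, and where does the step end? Here, what follows is enthalpy at ωB97M-V/def2-TZVP on geometries from B3LYP-D3(BJ)/def2-SVP in the gas phase, with each barrier counted from the complex of the two partners, wherever nothing else is named. For the bending, the electronic distortion energy of partner A at B3LYP-D3(BJ)/def2-SVP in the gas phase, 16.1 kcal/mol, is larger than that of partner B, 3.0 kcal/mol. Between the bent partners the calculation finds an electronic interaction energy of -21.4 kcal/mol between the two distorted partners at the transition state at B3LYP-D3(BJ)/def2-SVP in the gas phase. The step itself has a barrier of 4.5 kcal/mol at ωB97M-V/def2-TZVP//B3LYP-D3(BJ)/def2-SVP in the gas phase, in enthalpy, above the complex of the two partners. At its close stands a reaction energy of -70.1 kcal/mol at ωB97M-V/def2-TZVP//B3LYP-D3(BJ)/def2-SVP in the gas phase, in enthalpy, between the minima at the two ends of the path.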